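Start with only what the drawing allows, and ask what it can settle. The azide `COC[N:1]=[N+:4]=[N-:9]` carries a methoxymethyl group on N1, with N4 in the middle of the nitrogen chain and N9 at its end, bearing no group. The alkyne `FC(F)(F)C[C:3]#[CH:7]` carries a trifluoroethyl group on C3, and C7 at the terminus bears a hydrogen. Each reactant therefore has two unlike ends, and the two can meet in two orientations.

Which atoms meet in each? One orientation is drawn as `COC[N:1]=[N+:4]=[N-:9].FC(F)(F)C[C:3]#[CH:7]>>COC[n:1]1[n:4][n:9][c:3](CC(F)(F)F)[cH:7]1`: N1-C7 and N9-C3 form, and the path goes by the name substituted carbon at terminal nitrogen. Its product is `COCn1cc(CC(F)(F)F)nn1`. The other is drawn as `COC[N:1]=[N+:4]=[N-:9].FC(F)(F)C[C:3]#[CH:7]>>COC[n:1]1[n:4][n:9][cH:7][c:3]1CC(F)(F)F`: N1-C3 and N9-C7 form, and this path goes by the name substituted carbon at substituted nitrogen. Its product is `COC[n:1]1[n:4][n:9][cH:7][c:3]1CC(F)(F)F`. Each product holds a five-membered ring of three nitrogens and two carbons. In the second product the methoxymethyl group on N1 and the trifluoroethyl group on C3 stand on neighbouring ring atoms. In the other product C7 lies between N1 and C3.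

What could anyone say about the two paths with no energy in hand? The forecaster reasoned that N1 would be the nucleophilic end of the azide and N9 the electrophilic end. It reasoned that the trifluoroethyl group would pull electron density through its saturated carbon. That pull should leave C7 the carbon most inviting to a nucleophilic partner and C3 the better site for the electrophilic nitrogen. It expected a small penalty on the other path, with both groups pushed toward each other as the new bonds formed. The forecaster expected that the path with N1 on C7 and N9 on C3 would have the lower barrier.

That claim needs an energy scale and two barriers. What follows is electronic energy at ωB97M-V/def2-TZVP on geometries from B3LYP-D3(BJ)/def2-SVP in the gas phase, with each barrier counted from the separated molecules, wherever nothing else is named. The blind forecast that the substituted carbon at terminal nitrogen path would have the lower barrier does not hold: the barrier in electronic energy above the separated molecules at ωB97M-V/def2-TZVP//B3LYP-D3(BJ)/def2-SVP in the gas phase on the substituted carbon at substituted nitrogen path, 18.9 kcal/mol, and that on the substituted carbon at terminal nitrogen path, 18.2 kcal/mol, are about the same.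

How much weight can the difference between those two barriers carry? The barrier in electronic energy above the separated molecules at ωB97M-V/def2-TZVP//B3LYP-D3(BJ)/def2-SVP in the gas phase of the substituted carbon at terminal nitrogen path and that of the substituted carbon at substituted nitrogen path lie 0.7 kcal/mol apart, which counts as about the same. The substituted carbon at terminal nitrogen path and the substituted carbon at substituted nitrogen path lie too close to name a winner.

Does the far end of each path tell the two apart? The reaction energy in electronic energy between the separate, relaxed molecules of the two sides at ωB97M-V/def2-TZVP//B3LYP-D3(BJ)/def2-SVP in the gas phase on the substituted carbon at substituted nitrogen path, -76.1 kcal/mol, and that on the substituted carbon at terminal nitrogen path, -76.6 kcal/mol, are about the same.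

That leaves the saddle points themselves, and a comparison of them needs a defined measure. By bond order is meant the Wiberg bond order in the IAO basis, by charge the IAO charge, at B3LYP-D3(BJ)/def2-SVP. Where on the way from reactants to product does each saddle point stand? The transition state is early in both paths. Does one of the two new bonds run in front of its partner? N1-C7 and N9-C3 are about equally far along at the transition state of the substituted carbon at terminal nitrogen path. Turning to the rival, at the transition state of the substituted carbon at substituted nitrogen path, N9-C7 and N1-C3 are about equally far along. Set side by side, the two paths are about the same in the mean share of their change in bond order that the two forming bonds have made, the charge on N1, the charge on N9 and the synchronicity, all at the transition state.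

What, then, can still be asked of the two saddle points? The alkyne carbons swap partners between the paths: C7 meets N1 on one and N9 on the other, and C3 does the reverse. Their charges are the next thing to look at. On the path that joins N1 to C7, the calculation has -0.19 e on C7 at the transition state of the substituted carbon at terminal nitrogen path and -0.05 e on C3. On the path that joins N9 to C7, it has -0.22 e on C7 at the transition state of the substituted carbon at substituted nitrogen path and -0.01 e on C3.

One check remains for anyone wary of a single method: how do the two barriers look on the method that supplied the geometries? The barrier in electronic energy above the separated molecules at B3LYP-D3(BJ)/def2-SVP in the gas phase on the substituted carbon at substituted nitrogen path, 12.6 kcal/mol, and that on the substituted carbon at terminal nitrogen path, 12.7 kcal/mol, are about the same.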